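`F/[CH:5]=[CH:8]/COC/[CH:9]=[CH:7]/[CH:3]=[CH:6]/Cl`

A fluorine sits on C5 and a chlorine on C6, and a chain of methylene, oxygen and methylene runs from C8 to C9. The step as drawn is `F/[CH:5]=[CH:8]/COC/[CH:9]=[CH:7]/[CH:3]=[CH:6]/Cl>>F[C@@H:5]1[C@H:8]2COC[C@H:9]2[CH:7]=[CH:3][C@H:6]1Cl`. Reading along the open chain, C5 and C8 share one double bond, C9 and C7 share another, and C3 and C6 share a third, with a single bond between C7 and C3. Each halogen stands at an outer end of the chain, on a carbon that also carries a hydrogen, while C8 and C9 each have one of the methylene groups as a neighbour. The step drawn here, read from left to right, is an intramolecular Diels-Alder reaction.

The drawn product tells which bonds must change. Two bonds form, C9-C8 and C6-C5. C8-C5 drops to a single bond, as do C9-C7 and C3-C6, and C7-C3 rises to a double bond. The new bond C6-C5 links the carbon bearing chlorine to the carbon bearing fluorine, and the new bond C9-C8 links the two carbons that carry the methylene groups. The product as drawn has a six-membered ring of carbon atoms and a five-membered ring holding the oxygen, and the two rings share one bond. The fluorine and the chlorine stand on neighbouring ring carbons.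

For the path that the calculation traces, the level is B3LYP-D3(BJ)/def2-SVP in the gas phase, the energies are given in electronic energy and a barrier is counted from the minimum at the reactant end of the path, unless something else is named. Along it, charges are IAO charges and bond orders are Wiberg bond orders in the IAO basis. Look at C9-C8 and C6-C5, the two bonds that form: at 4% of the stretch of the path in which the bonds change, the electronic energy at B3LYP-D3(BJ)/def2-SVP in the gas phase is 11.3 kcal/mol above the minimum at the reactant end of the path, with C9-C8 at 2.60 Å (bond order 0.06), C6-C5 at 2.65 Å (0.06).

Where does the transition state lie? The transition state is reached at 44% of the stretch of the path in which the bonds change. The climb to that point is a barrier of 21.2 kcal/mol in electronic energy above the minimum at the reactant end of the path at B3LYP-D3(BJ)/def2-SVP in the gas phase. Beside it stands a barrier of 25.9 kcal/mol in electronic energy above the minimum at the reactant end of the path at ωB97M-V/def2-TZVP//B3LYP-D3(BJ)/def2-SVP in the gas phase.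

How far have the bond changes come there? Judged by how far the bond changes have come at the transition state, 35% on average (under 40% early, over 60% late), the transition state is early; the per cent of the stretch says where it lies on the way, which is another measure.

Do C9-C8 and C6-C5 change together or one after the other? Along the path C9-C8 and C6-C5 change together. The path has a single stage.

Return to C9-C8 and C6-C5: at 51% of the stretch of the path in which the bonds change, the electronic energy at B3LYP-D3(BJ)/def2-SVP in the gas phase is 20.3 kcal/mol above the minimum at the reactant end of the path, with C9-C8 at 2.15 Å (bond order 0.46), C6-C5 at 2.16 Å (0.45). From the point at 51% of that stretch the energy has 60.5 kcal/mol yet to fall to the minimum at the product end of the path. The step has a reaction energy of -40.2 kcal/mol in electronic energy between the minima at the two ends of the path at B3LYP-D3(BJ)/def2-SVP in the gas phase.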